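`C1OC[C@@H:4]([CH2:1][OH:7])[CH2:8]1`

In the reactant, a saturated five-membered ring with one oxygen, C4 bears one hydrogen and a hydroxymethyl group made up of C1, its two hydrogens, O7 and H7, and the neighbouring ring carbon C8 bears H8 and one further hydrogen: `C1OC[C@@H:4]([CH2:1][OH:7])[CH2:8]1>>C1OC[CH:4]=[CH:8]1.[H][H].[O:7]=[CH2:1]`. The steps classed with this one are steps that start from one molecule, taken from two public data sets and computed anew; they share one pattern of bonds with it: a hydrogen-hydrogen bond forms, a carbon-carbon bond breaks, a carbon-hydrogen bond breaks, a hydrogen-oxygen bond breaks, a carbon-carbon single bond becomes a double bond and a carbon-oxygen single bond becomes a double bond. Of a structure only the changing bonds, and which of them have an atom in common, decide on membership; 8 non-hydrogen atoms is the largest member's size. Besides C4 and C8, the ring holds two methylene carbons, each bonded to the ring oxygen; one of them is joined to C4, the other to C8. One molecule gives three. The two hydrogens that meet start on different atoms, H7 on the hydroxyl oxygen O7 and H8 on the ring carbon C8, and these two atoms are linked through C1 and C4. The O7-H7 bond breaks, the C8-H8 bond breaks, and H7 and H8 leave as dihydrogen through the new H7-H8 bond. The C1-C4 bond breaks, which takes the side chain off the ring, and O7-C1 rises to a double bond, with C1 and O7 leaving as formaldehyde. In the ring, C4-C8 rises to a double bond, and C4 and C8 now bear one hydrogen each. On geometries from B3LYP-D3(BJ)/def2-SVP throughout: electronic energies in the gas phase, with barriers from the minimum at the reactant end of the path. This step's barrier reads 81.2 kcal/mol at B3LYP-D3(BJ)/def2-SVP and 90.7 kcal/mol at ωB97M-V/def2-TZVP, a move by +9.5 kcal/mol. That move has a median of +9.6 kcal/mol in its class (42 steps computed alike) and runs from +7.9 kcal/mol to +10.5 kcal/mol in eight of ten: this step lies inside that span. An estimate for a next step of the class computed alike: its barrier at B3LYP-D3(BJ)/def2-SVP and the class's median on top, 1.7 kcal/mol either way, for the barrier at ωB97M-V/def2-TZVP; eight of ten or more of the counted steps bear that out. If nothing is added, this step's barrier at B3LYP-D3(BJ)/def2-SVP is 9.5 kcal/mol off the one at ωB97M-V/def2-TZVP; with the median added the sum reads 90.8 kcal/mol and misses by 0.1 kcal/mol: within the allowance. This step belongs to the 42 steps counted.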